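Five reacting atoms form the ring at the saddle point, and the reaction that brings them there is `[N-:8]=[N+:9]=[O:5].CCO[C:4](C)=[CH2:3]>>CCO[C@:4]1(C)[O:5][N:9]=[N:8][CH2:3]1`. The step drawn here, read from left to right, is a 1,3-dipolar cycloaddition of nitrous oxide to an alkene. Nitrous oxide is a chain of three atoms: N8 carries the formal negative charge, N9 the formal positive charge, and O5 stands at the other end, double-bonded to N9. The alkene has a methylene end, C3, double-bonded to C4, and C4 carries a methyl group and an ethoxy group. Two bonds form: O5-C4 at the substituted carbon and N8-C3 at the methylene end. O5-N9 drops to a single bond, and C4-C3 drops to a single bond. The product holds a new five-membered ring and has no formal charges. C4 is now a stereocentre bearing two oxygens, ring atom O5 and the ethoxy oxygen, and C3 is a ring methylene bonded to N8.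

In the steps of this class two molecules meet at the saddle point; either barrier is a height above the separated molecules; energies, harmonic frequencies and geometries are from B3LYP-D3(BJ)/def2-SVP, each gas ideal, 1 atm, 298.15 K. Three terms lead from the electronic barrier to the free energy of activation: zero-point energy, thermal enthalpy, and minus the temperature times the entropy, each as a change. A barrier of 34.8 kcal/mol in free energy stands beside this step's electronic barrier of 23.2 kcal/mol: the correction is +11.6 kcal/mol. Taken alone the entropy term amounts to +11.5 kcal/mol; joining two freely moving molecules into one unit at the saddle point trades translation and rotation for vibration. 284 steps counted for the class: a median correction of +12.1 kcal/mol, four in five between +11.7 kcal/mol and +12.7 kcal/mol; this step's correction lies under that range. Adding 12.1 kcal/mol to the electronic barrier of each of these steps gave the one in free energy to within 0.6 kcal/mol in at least four cases in five: the margin to keep. On this step the rule predicts 35.3 kcal/mol, the calculation finds 34.8 kcal/mol, 0.5 kcal/mol away, inside the margin; the margin is the greater distance from the median to an end of the range, so a step past the end nearer the median may still fall inside it.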